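Exam question: trace, bond by bond, how the azide `[N-]=[N+]=Nc1c(F)c(F)c(F)c(F)c1F` and the alkene `C=COC` combine, and say where the transition state lies.

The reaction as drawn, with its reacting atoms labelled, is `Fc1c(F)c(F)c([N:6]=[N+:8]=[N-:3])c(F)c1F.CO[CH:2]=[CH2:1]>>CO[C@H:2]1[N:6](c2c(F)c(F)c(F)c(F)c2F)[N:8]=[N:3][CH2:1]1`. At the reactant end, N6, N8 and N3 form an unbranched chain of three nitrogens. N6 carries the pentafluorophenyl ring, N8 is the central nitrogen with a formal positive charge, and N3 is the terminal nitrogen with a formal negative charge. In the other partner, C2 carries the methoxy group, C1 is the methylene end, and C2-C1 is drawn as a double bond.

The step drawn here, read from left to right, is a 1,3-dipolar cycloaddition of an azide to an alkene.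

Reading across the arrow, two bonds form: N6-C2 and N3-C1. C2-C1 drops to a single bond, and N6-N8 drops to a single bond. The product as drawn holds a ring of five atoms, with the methoxy group on C2 and the pentafluorophenyl ring on N6. The structures leave two things open: the place of the transition state on the path and the sequence of the two new bonds.

Here the level is B3LYP-D3(BJ)/def2-SVP in the gas phase, energies are told in electronic energy and a barrier is measured from the complex of the two partners, save where something else is named. Bond orders are Wiberg bond orders in the IAO basis.

The bonds to watch are N6-C2 and N3-C1. In the calculation, 26% of the way along the stretch of the path in which the bonds change, the electronic energy at B3LYP-D3(BJ)/def2-SVP in the gas phase lies 17.3 kcal/mol above the complex of the two partners; N6-C2 measures 2.37 Å (bond order 0.14), N3-C1 measures 2.26 Å (0.24).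

Where does the transition state lie? The transition state comes at 39% of the stretch of the path in which the bonds change.

How high is it? The computed climb comes out as a barrier of 18.7 kcal/mol at B3LYP-D3(BJ)/def2-SVP in the gas phase, in electronic energy, above the complex of the two partners. Beside it stands a barrier of 23.5 kcal/mol at ωB97M-V/def2-TZVP//B3LYP-D3(BJ)/def2-SVP in the gas phase, in electronic energy, above the complex of the two partners.

How far have the two forming bonds come at that point? The two forming bonds have made 32% of their change in bond order at the transition state, on average: by that measure (under 40% early, over 60% late) it is early; where it lies on the way, in per cent of the stretch, is another measure.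

Which of N3-C1 and N6-C2 has come further at the transition state? At the transition state, N3-C1 is further along than N6-C2.

Do the two bonds change together or one after the other? Along the path N3-C1 changes before N6-C2. N3-C1 has made half of its change by 46% of the stretch of the path in which the bonds change, and N6-C2 has made half of its change by 64% of that stretch. The path has a single stage.

Beyond the transition state, the bonds to read are again N6-C2 and N3-C1. On the computed path, 97% of the way along the stretch of the path in which the bonds change, the electronic energy at B3LYP-D3(BJ)/def2-SVP in the gas phase lies 10.6 kcal/mol below the complex of the two partners; N6-C2 measures 1.64 Å (bond order 0.81), N3-C1 measures 1.49 Å (0.99). The path goes on beyond the point at 97% of that stretch: the energy there is still 8.8 kcal/mol above the minimum at the product end of the path. The calculation gives a -19.4 kcal/mol reaction energy at B3LYP-D3(BJ)/def2-SVP in the gas phase, in electronic energy, between the minima at the two ends of the path.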